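`Fc1ccc(-c2ccc[n:8][c:5]2[N:6]=[N+:1]=[N-:7])cc1>>Fc1ccc(-c2ccc[n:8]3[n:7][n:1][n:6][c:5]23)cc1`

`CCc1ccc[n:8][c:5]1[N:6]=[N+:1]=[N-:7]>>CCc1ccc[n:8]2[c:5]1[n:6][n:1][n:7]2`

One class holds both reactions shown: taken from left to right as drawn, either one is an azide-tetrazole ring closure.

The single change between the two reactions is one group: the 4-fluorophenyl member carries a 4-fluorophenyl group where the ethyl member carries an ethyl group. On the left-hand side of each stands a pyridine ring with an azide group on C5, the ring carbon bonded to the ring nitrogen N8. The azide group is an open chain of three nitrogen atoms: N6 is bonded to C5, N1 is the central atom with a formal positive charge, and N7 is the terminal atom with a formal negative charge. On the right-hand side of each stands a bicyclic molecule: the three nitrogen atoms now belong to a five-membered ring of C5, N6, N1, N7 and N8, which shares C5 and N8 with the six-membered ring. The formal charges of the left-hand side are gone. In both members the right-hand side has one bond that the left-hand side lacks, N8-N7, and this bond closes the new ring; no connection between two atoms is gone. The changed group stands, on either side, on no atom whose bonds change. On both sides it is attached to the ring carbon next to C5, the neighbour of C5 other than N8. The ethyl group is attached through its methylene carbon, and the 4-fluorophenyl group through the ring carbon opposite the fluorine.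

Right-hand side less left-hand side, taken between the reactant and the product, each at its lowest located minimum: that is either member's reaction energy; the structures of reactants and products were optimised once, at B3LYP-D3(BJ)/def2-SVP, and both levels use them; neither the kind of energy nor the medium changes: each number is an electronic reaction energy in the gas phase; which member has the lower, that is the more negative, reaction energy is said only for differences above 1.0 kcal/mol.

At B3LYP/def2-SVP the reaction energy of the 4-fluorophenyl member is -1.0 kcal/mol and that of the ethyl member 0.2 kcal/mol: a difference of 1.2 kcal/mol, and the 4-fluorophenyl member lies lower.

The reaction energies at B3LYP-D3(BJ)/def2-SVP are -1.6 kcal/mol (the 4-fluorophenyl member) and -0.3 kcal/mol (the ethyl member): the 4-fluorophenyl member is lower in reaction energy by 1.3 kcal/mol.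

Run the ethyl member's reaction forwards and the 4-fluorophenyl member's backwards, on paper: the energy of that exchange is the ethyl member's reaction energy less the 4-fluorophenyl member's.

The 4-fluorophenyl member's reaction energy shifts by -0.6 kcal/mol between B3LYP/def2-SVP and B3LYP-D3(BJ)/def2-SVP; the ethyl member's shifts by -0.5 kcal/mol; the difference between the two changes by 0.1 kcal/mol, from +1.2 kcal/mol to +1.3 kcal/mol.

For 447 counted pairs from 391 reactions of the class, by size, reaction energies shift by 0.7 kcal/mol in the median and differences change by 0.1 kcal/mol; eight in ten differences change by no more than 0.1 kcal/mol; of 166 pairs with a lower member at B3LYP/def2-SVP, that member is still the lower at B3LYP-D3(BJ)/def2-SVP in 159, the other one in none, and the call is too close in 7; this pair was itself counted for the class.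

Given a further pair from this class, no correction is applied: the difference at B3LYP/def2-SVP is taken over at B3LYP-D3(BJ)/def2-SVP, and eight times out of ten that misses by 0.1 kcal/mol or less; the lower member stays the lower in 159 of 166 pairs that can be ranked; a difference changes by 0.1 kcal/mol in the median, a reaction energy on its own shifts by 0.7 kcal/mol: at least twice as much; whether either level is right in itself, these counts do not say.

This pair's own difference changes by 0.1 kcal/mol between the two settings, within the rule's 0.1 kcal/mol; the 4-fluorophenyl member stays the lower member, at B3LYP/def2-SVP and at B3LYP-D3(BJ)/def2-SVP.

How often such an estimate holds was counted on some computed cases of the class; for further cases it may hold less often.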